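`O=[C:1]([N:4]=[N+:3]=[N-:7])[C:5]1(c2ccccn2)CC1`

Three bonds have to be made or broken here, C5-N4, C5-C1 and N4-N3, and the drawn reaction places them: `O=[C:1]([N:4]=[N+:3]=[N-:7])[C:5]1(c2ccccn2)CC1>>[N:7]#[N:3].O=[C:1]=[N:4][C:5]1(c2ccccn2)CC1`. On the left stands an acyl azide. The carbonyl carbon C1 carries the oxygen, the azide chain through N4, and the ring carbon C5. C5 belongs to a three-membered ring whose other two atoms are methylene groups, and it also bears a six-membered ring of five carbons and one nitrogen, joined through the carbon next to that ring nitrogen. The azide chain runs N4, N3, N7, with a formal plus charge on N3 and a formal minus charge on N7. On the right stand two molecules: the nitrogen molecule `[N:7]#[N:3]`, built from N3 and N7, and the isocyanate `O=[C:1]=[N:4][C:5]1(c2ccccn2)CC1`, which holds C1, N4 and C5.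

Reading the two sides against each other, C5 leaves C1 and ends up on N4. So C5-N4 forms and C5-C1 breaks. N4-N3 breaks as well, and that sets the nitrogen molecule free. C1-N4 rises to a double bond, so C1 ends up with double bonds to the oxygen and to N4. N3-N7, drawn as a double bond in the azide, is a triple bond in the product. The three-membered ring and the six-membered ring appear unchanged on both sides as drawn, and no hydrogen changes place. One molecule goes in, two come out, and all of these changes belong to a single step with one saddle point between the acyl azide and the products. What a chemist planning this reaction wants from the calculation is the height of that step.

Energies are electronic, at B3LYP-D3(BJ)/def2-SVP; the barrier is counted from the minimum at the reactant end of the path; each number in a solvent rests on single points at the gas-phase geometries and is set against the gas phase; 0.5 kcal/mol or less counts as about the same. The calculation finds a barrier of 38.5 kcal/mol in the gas phase. The atom that receives C5, namely N4, is the same atom that parts from N3. In the conductor-like model acetonitrile lowers the barrier by 2.1 kcal/mol and toluene lowers it by 1.2 kcal/mol. In SMD acetonitrile lowers the barrier by 1.4 kcal/mol and toluene lowers it by 0.4 kcal/mol: the second counts as about the same as in the gas phase. Between the conductor-like model and SMD the barrier differs most for toluene: by 0.8 kcal/mol, SMD's being the higher. The oxygen on C1 stays on C1 from start to finish. Charges are IAO charges. The labelled atoms are the carbonyl carbon C1, the ring carbon C5 and the azide nitrogens N4, N3 and N7, and at them C5-N4 forms, C5-C1 and N4-N3 break, C1-N4 rises to a double bond and N3-N7 becomes a triple bond. Signs aside, the labelled atoms bear 0.43 e less charge at the transition state than at the reactant end of the path. Of every 100 steps computed alike whose labelled atoms bear over 0.10 e less charge, signs aside, at the transition state, acetonitrile in the conductor-like model lowers the barrier in 31, leaves it about the same in 36 and raises it in 33: this step is one of the 31 with the lower barrier; in SMD acetonitrile lowers this step's barrier. With the geometries unchanged, a better level, ωB97M-V/def2-TZVP, gives this step a gas-phase barrier of 29.7 kcal/mol.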